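`C[C:4]1(C)[O:9][CH:2]=[C:1]1C(=O)C(F)(F)F>>C[C:4](C)=[C:1](C(=O)C(F)(F)F)[CH:2]=[O:9]`

`C[C:4]1(C)[O:9][CH:2]=[C:1]1c1cccc(C(F)(F)F)c1>>C[C:4](C)=[C:1](c1cccc(C(F)(F)F)c1)[CH:2]=[O:9]`

The two reactions shown share their class: either one, taken from left to right as drawn, is a four-electron ring opening of a 2H-oxete.

Notes to self: the core is the same in both reactions, a four-membered ring of C1, C2, O9 and C4, with two methyl groups on C4, a hydrogen on C2 and a ring double bond between C1 and C2. On the left-hand side, the trifluoroacetyl member and the 3-(trifluoromethyl)phenyl member are each this ring with their group on C1. On the right-hand side, each is an open chain: C2 is now an aldehyde carbon, and C1 carries that aldehyde carbon, the group and a double bond to C4.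

Bond changes, once for both members. O9-C4 breaks, and the ring is gone. O9-C2 rises to a double bond. C1-C4 rises to a double bond. C2-C1 drops to a single bond.

The one changed group is the one on C1. In the trifluoroacetyl member, a carbonyl carbon is bonded to C1, and that carbon carries a trifluoromethyl group, two bonds from C1. In the 3-(trifluoromethyl)phenyl member, a benzene ring is bonded to C1 through one of its carbons, and the trifluoromethyl group stands meta to that carbon, four bonds from C1. On both sides of each reaction the group sits directly on C1, an atom whose bonds change, and C1 is bonded to C2 and C4 on the right-hand side.

Both reaction energies are defined alike: the difference between the reactant and the product, each at its lowest located minimum, with the left-hand side subtracted; the level B3LYP-D3(BJ)/def2-SVP and electronic energy are common to the four reaction energies; lower means further towards the negative; at 1.0 kcal/mol or less apart, two reaction energies are too close to call; the structures of reactants and products were optimised once, in the gas phase, and both media use them.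

In the gas phase the reaction energy of the trifluoroacetyl member is -13.3 kcal/mol and that of the 3-(trifluoromethyl)phenyl member -18.7 kcal/mol: a difference of 5.4 kcal/mol, and the 3-(trifluoromethyl)phenyl member lies lower.

In a conductor-like polarizable continuum model of acetonitrile the trifluoroacetyl member shows a reaction energy of -13.4 kcal/mol, the 3-(trifluoromethyl)phenyl member one of -19.1 kcal/mol; the two differ by 5.7 kcal/mol, with the 3-(trifluoromethyl)phenyl member the lower.

The difference, the 3-(trifluoromethyl)phenyl member's reaction energy less the trifluoroacetyl member's, is itself a reaction energy: that of a formal exchange, the 3-(trifluoromethyl)phenyl member's reaction run forwards and the trifluoroacetyl member's run backwards.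

The step from the gas phase to the conductor-like model of acetonitrile changes the reaction energy of the trifluoroacetyl member by -0.1 kcal/mol and that of the 3-(trifluoromethyl)phenyl member by -0.4 kcal/mol; with its sign, the difference is -5.4 kcal/mol before and -5.7 kcal/mol after the change, 0.3 kcal/mol apart.

From 264 reactions of this class 368 pairs were formed and counted: signs aside, the median is 1.0 kcal/mol for a reaction energy's shift and 0.6 kcal/mol for a difference's change, and 1.1 kcal/mol bounds the change in eight pairs out of ten; ranking is possible in the gas phase for 303 pairs: in the conductor-like model of acetonitrile the ranking comes out the same in 289, opposite in none, too close to call in 14; that count includes this pair.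

If a further pair from the class is to be judged, carry the difference in the gas phase over unchanged; eight times out of ten the difference in the conductor-like model of acetonitrile lies within 1.1 kcal/mol of that; in 289 of the 303 ranked pairs the lower member stays the same; single reaction energies are shifted more, but less than twice as much: 1.0 kcal/mol against 0.6 kcal/mol in the median; the 1.1 kcal/mol reflects how the differences scatter, not how accurate the continuum model is.

The rule, applied to this pair, misses by 0.3 kcal/mol, within the 1.1 kcal/mol allowed; the ranking is the same both times: the 3-(trifluoromethyl)phenyl member lies lower in the gas phase and in the conductor-like model of acetonitrile.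

How often such an estimate holds was counted on some computed cases of the class; for further cases it may hold less often.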